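Start with what you can read off the drawing, the groups on and next to the reacting atoms: `CO[C:9]1=[C:1](C2CC2)[C@@H:3]2CC[C@H:2]1[C:5]2=[O:6]>>CO[C:9]1=[CH:2]CC[CH:3]=[C:1]1C1CC1.[C-:5]#[O+:6]`. As drawn, from left to right, this step is a cheletropic loss of carbon monoxide from a cyclic ketone to a diene.

Which groups do you find there? C9 carries a methoxy group and C1 carries a cyclopropyl group, and these two carbons share the double bond of the reactant. C3 stands next to C1, and C2 stands next to C9. Each of these two carbons bears one hydrogen, each is drawn as a stereocentre, and each is bonded to C5, the carbonyl carbon, which carries O6.

What else links C3 and C2? Two methylene carbons do, and with C1 and C9 on the other side they complete a six-membered ring. The carbonyl carbon is a one-atom bridge across that ring, and the bridge divides the molecule into two five-membered rings, one through C1 and C9, the other through the methylene carbons.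

What has to change? Carbon monoxide departs with C5 and O6, so both bonds from C5 to the ring must go: C3-C5 breaks and C2-C5 breaks. No bond forms between atoms that were unbonded in the reactant. The remaining changes are changes of order. C5-O6 rises to a triple bond, with a formal negative charge on C5 and a formal positive charge on O6. C1-C9 drops to a single bond. C3-C1 rises to a double bond, and C9-C2 rises to a double bond.

The six-membered ring remains as the diene, with the methoxy group still on C9 and the cyclopropyl group still on C1, while C2 and C3 now each bear one hydrogen and two ring neighbours, and neither is a stereocentre any more.

Counted from the reactant at its lowest located minimum; in this class one molecule passes through the saddle point; all at B3LYP-D3(BJ)/def2-SVP, geometries and harmonic frequencies too, as an ideal gas at 298.15 K and 1 atm. A Gibbs free energy of activation adds to the electronic barrier the changes in zero-point energy, thermal enthalpy and, times minus the temperature, entropy. A correction of -2.8 kcal/mol leads from 34.2 kcal/mol in electronic energy to 31.4 kcal/mol in free energy. One molecule keeps its translation and nearly all its rotation: the entropy term alone comes to -0.8 kcal/mol. Over 383 counted reactions of the class: a median of -3.0 kcal/mol, -3.6 kcal/mol to -2.4 kcal/mol for four in five; here it lies inside that range. Taking 3.0 kcal/mol off the electronic barrier of each of these reactions gave the one in free energy to within 0.6 kcal/mol in at least four cases in five: the margin to keep. For this reaction the median correction gives 31.2 kcal/mol, the computed barrier 31.4 kcal/mol: a gap of 0.2 kcal/mol, inside the margin.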